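Let us draw on the board what the forecaster had in front of it: `Fc1ccc([NH2+:8][BH3-:7])cc1.COC[N:9]=[CH2:2]>>Fc1ccc([NH:8][BH2:7])cc1.COC[NH:9][CH3:2]`. The forecaster pictured H7 going to C2 as a hydride and H8 going to N9 as a proton. The step drawn here, read from left to right, is a transfer of two hydrogens from an amine borane to an imine. Partner A is `[BH3-:7][NH2+:8]c1ccc(F)cc1`, which bears H7, H8, B7 and N8, and partner B is `[CH2:2]=[N:9]COC`, which bears C2 and N9.

We now read the drawing atom by atom. In partner A, B7 carries three hydrogens, and N8 carries two hydrogens and the fluorinated ring, with the fluorine para to N8. B7 bears the formal negative charge and N8 the formal positive one. In partner B, C2 is a methylene end doubly bonded to N9, and N9 also carries the methoxymethyl group. Both hydrogens that move come from partner A, and both atoms that receive them sit in partner B. Two bonds form, H8-N9 and H7-C2, and two break, H8-N8 and B7-H7, while C2-N9 drops to a single bond. On the right of the arrow, N8 keeps one hydrogen and B7 keeps two, and the formal charges are gone. The fluorine and the methoxymethyl group stay where they stand.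

Now we follow the forecaster's thinking from these structures toward its figures. The forecaster reasoned that the step should be strongly exergonic because it would form a saturated amine and a boron-nitrogen bond with partial double-bond character. It concluded that the transition state should therefore be central. It pictured H8-N9 and H7-C2 both at the middle of their formation. It guessed a length for each of these two bonds from that picture. The forecaster argued that a bimolecular association should carry a free-energy penalty on top of the electronic barrier. It guessed its figure for the barrier with that penalty included.

That is the reasoning, and it leaves four things to check: a barrier, two lengths and a place along the path. We turn to the calculation and keep an orderly board: motion, then lengths, then bond orders, then energies.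

The path runs in one stage, and the saddle point on it has a single imaginary frequency of 1305i cm-1. Which atoms carry that motion? Of the stretching of the four forming and breaking bonds in the imaginary mode, H8-N9 makes up 43%. Of the stretching of the four forming and breaking bonds in the imaginary mode, H8-N8 makes up 42%.

Next we look at where the two moving hydrogens stand, taking the new bond to N9 as our starting place. The optimised structure has H8-N9 at 1.34 Å at the transition state. The forecast of 1.40 Å for H8-N9 turned out 0.06 Å too long, which counts as a hit. We go over to the other new bond, the one to C2. The computed geometry has H7-C2 at 1.62 Å. The forecast of 1.45 Å for H7-C2 turned out 0.17 Å too short. For scale, the finished bonds come in as H8-N9 at 1.02 Å at the product end of the path and H7-C2 at 1.11 Å. We go on to the two bonds that break. They start from H8-N8 at 1.04 Å at the reactant end of the path and B7-H7 at 1.23 Å. Stretched, they stand at H8-N8 at 1.25 Å at the transition state and B7-H7 at 1.33 Å.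

Lengths are one measure, and bond orders are another. By bond order is meant the Wiberg bond order in the IAO basis, by charge the IAO charge, at B3LYP-D3(BJ)/def2-SVP. How far has each bond come by that measure? The two forming bonds stand with an H8-N9 bond order of 0.41 at the transition state and an H7-C2 bond order of 0.28. The two breaking bonds stand with an H8-N8 bond order of 0.47 and a B7-H7 bond order of 0.66. The drawn double bond and the boron-nitrogen link come in with a C2-N9 bond order of 1.54 and a B7-N8 bond order of 0.90. On the forming side, H8-N9 has covered 37% of the way to its product bond order, and H7-C2 has covered 29% of the way to its product bond order. On the breaking side, H8-N8 has covered 38% of the way to its product bond order, and B7-H7 has covered 33% of the way to its product bond order. The four forming and breaking bonds have made 34% of their change in bond order on average, and the calculation gives a synchronicity of 0.93 at the transition state. On the position along the path: the blind forecast that the transition state would be central does not hold: the transition state is early.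

What is left on the board is the climb itself, and with it the energies. Energies are given in free energy (harmonic, 1 M) at ωB97M-V/def2-TZVP//B3LYP-D3(BJ)/def2-SVP in the gas phase and a barrier is counted from the separated molecules, unless something else is named. Partner A needs 25.9 kcal/mol of electronic energy to distort partner A into its transition-state shape at B3LYP-D3(BJ)/def2-SVP in the gas phase. Partner B asks for 7.2 kcal/mol of electronic energy to distort partner B into its transition-state shape at B3LYP-D3(BJ)/def2-SVP in the gas phase. Once both are in shape, they meet with an electronic interaction energy of -31.7 kcal/mol between the two distorted partners at the transition state at B3LYP-D3(BJ)/def2-SVP in the gas phase. For the whole step we have a -32.2 kcal/mol reaction energy at ωB97M-V/def2-TZVP//B3LYP-D3(BJ)/def2-SVP in the gas phase, in free energy (harmonic, 1 M), between the separate, relaxed molecules of the two sides. The step itself has a barrier of 19.8 kcal/mol at ωB97M-V/def2-TZVP//B3LYP-D3(BJ)/def2-SVP in the gas phase, in free energy (harmonic, 1 M), above the separated molecules. The blind forecast of 22.0 kcal/mol for the barrier in free energy (harmonic, 1 M) above the separated molecules at ωB97M-V/def2-TZVP//B3LYP-D3(BJ)/def2-SVP in the gas phase turned out 2.2 kcal/mol too high.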